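`O=[C:1]1[CH2:6][CH2:2][N:3]1c1ccncc1`

Start with what sits on the four atoms of the ring. C1 is a carbonyl carbon: it carries the oxygen as a double bond and is joined to the methylene carbon C6 and to the nitrogen N3, so it is the carbon of an amide. N3 bears no hydrogen. It is joined to C1, to the second methylene carbon C2 and to a six-membered ring of five carbons and one nitrogen, through the ring carbon opposite that ring nitrogen. C2 and C6 each carry two hydrogens and are joined to each other. No further group stands on either of them. So this is a beta-lactam with that six-membered ring on its nitrogen. The lactam ring holds one nitrogen and three carbons, and no atom carries a formal charge.

The reaction as drawn is `O=[C:1]1[CH2:6][CH2:2][N:3]1c1ccncc1>>O=[C:1]=[N:3]c1ccncc1.[CH2:6]=[CH2:2]`.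

Read the two sides against each other. One molecule stands on the left and two on the right: the isocyanate and ethylene. The oxygen stays on C1, and the six-membered ring stays on N3. No hydrogen moves from one atom to another. To get from left to right, the lactam ring has to be cut across two opposite sides: C6-C1 breaks and C2-N3 breaks. The two remaining sides of the ring stay joined, and each of them gains a bond order. C6-C2 rises to a double bond, and those two methylene carbons leave as ethylene. N3-C1 rises to a double bond, so C1 ends up with two double bonds, one to oxygen and one to N3, and that is the isocyanate. Two bonds break, and no bond forms between atoms that were apart in the lactam. Every bond that changes lies in the four-membered ring, and the six-membered ring stays as drawn on both sides.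

Anyone holding this lactam wants to know one thing: how high is the pass between it and the two fragments?

No structure was relaxed in a solvent: each number there rests on single points at the gas-phase geometries and is set against the gas phase; energies are electronic, at B3LYP-D3(BJ)/def2-SVP, the barrier counted from the minimum at the reactant end of the path; 0.5 kcal/mol or less counts as about the same.

The calculation gives a barrier of 58.2 kcal/mol in the gas phase.

The conductor-like model raises the barrier by 0.1 kcal/mol in acetonitrile and raises it by 0.1 kcal/mol in toluene: both count as about the same as in the gas phase.

SMD raises the barrier by 0.7 kcal/mol in acetonitrile and raises it by 0.9 kcal/mol in toluene.

For toluene SMD leaves the barrier 0.8 kcal/mol above the conductor-like model's, the larger of the two gaps between the models.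

By charge is meant the IAO charge.

The labelled atoms are the carbonyl carbon C1, the methylene carbons C6 and C2 and the lactam nitrogen N3, and at them C6-C1 and C2-N3 break, and C6-C2 and N3-C1 each rise to a double bond.

At the transition state the labelled atoms bear 0.27 e more charge, signs aside, than at the reactant end of the path.

Of every 100 of the 2,962 steps computed alike whose labelled atoms bear over 0.10 e more charge, signs aside, at the transition state, acetonitrile in the conductor-like model lowers the barrier in 71, leaves it about the same in 20 and raises it in 9: this step is one of the 20 with about the same barrier; in SMD acetonitrile raises this step's barrier.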